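In `N#C[C:2]#[N+:5][N-:8]c1ccccc1.[CH2:4]=[O:3]>>N#C[C:2]1=[N:5][N:8](c2ccccc2)[CH2:4][O:3]1`, two bonds have to form: C2-O3 and N8-C4. Neither new bond comes at the price of a bond lost outright: C2-N5, drawn triple, ends drawn double, and O3-C4 drops to a single bond. The step drawn here, read from left to right, is a 1,3-dipolar cycloaddition of a nitrile imine to a carbonyl group. Partner A is `N#C[C:2]#[N+:5][N-:8]c1ccccc1`, which bears C2, N5 and N8, and partner B is `[CH2:4]=[O:3]`, which bears O3 and C4. The cyano group sits on C2, and the phenyl group sits on N8, so both substituents of partner A stand on atoms that must take up a new bond. As drawn, N5 bears a positive formal charge and N8 a negative one, while C4 of partner B carries two hydrogens. The product ring holds five atoms: C2, N5, N8, C4 and O3.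

Several questions open from these structures. How far apart are the reacting atoms at the saddle point, and how much of each bond change is done there? Which partner hands charge to the other, if either does? How high is the climb, what does it cost to bend each partner into shape, and where does the step end?

At the saddle point the reacting atoms form a ring of five atoms, and the optimised structure has 2.09 Å for C2-O3 and 2.17 Å for N8-C4 at the transition state. For comparison, the product end of the path has C2-O3 measuring 1.37 Å at the product end of the path and N8-C4 measuring 1.47 Å. Turning to the bonding, charges are IAO charges and bond orders are Wiberg bond orders in the IAO basis, at B3LYP-D3(BJ)/def2-SVP. How far has each new bond come in these terms? C2-O3 has made 22% of its change in bond order at the transition state, and N8-C4 has made 28% of its change in bond order. The bonds already in place carry a bond order of 1.98 for C2-N5, a bond order of 1.65 for O3-C4 and a bond order of 1.43 for N5-N8. The saddle point is early, and the path runs in one stage.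

Now the flow of charge between the two molecules. At this point of the path, partner A has given up 0.10 e of charge at the transition state, and partner B has taken up 0.10 e of charge at the transition state. On the orbital side, the gap from the HOMO of partner A to the LUMO of partner B at B3LYP-D3(BJ)/def2-SVP, 5.0 eV, and the gap from the HOMO of partner B to the LUMO of partner A at B3LYP-D3(BJ)/def2-SVP, 4.9 eV, are about the same.

That leaves the energy of the step. What follows is electronic energy at PBE0-D3(BJ)/def2-TZVP on geometries from B3LYP-D3(BJ)/def2-SVP in the gas phase, with each barrier counted from the separated molecules, wherever nothing else is named. The calculation gives a 3.2 kcal/mol barrier above the separated molecules, in electronic energy at PBE0-D3(BJ)/def2-TZVP//B3LYP-D3(BJ)/def2-SVP in the gas phase. And the cost of bending each partner? The 14.4 kcal/mol of electronic energy to distort partner A, the 3.2 kcal/mol of electronic energy to distort partner B and the electronic interaction energy of -15.1 kcal/mol between them add up to the barrier of 2.5 kcal/mol in electronic energy above the separated molecules at B3LYP-D3(BJ)/def2-SVP in the gas phase. The step ends, in the calculation, with a -57.3 kcal/mol reaction energy between the separate, relaxed molecules of the two sides, in electronic energy at PBE0-D3(BJ)/def2-TZVP//B3LYP-D3(BJ)/def2-SVP in the gas phase.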